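Reading `OC/[CH:2]=[CH:7]/[CH2:4][O:9][CH:8]=[CH2:3]` from the left: the hydroxymethyl group sits on C2, and C2 is double-bonded to C7, trans across that bond. C7 is joined to the methylene carbon C4, and C4 holds the ether oxygen O9. On the far side of O9 comes the vinyl carbon C8, with the terminal methylene C3 at its end. Apart from that one hydroxymethyl group, the reacting carbons carry only hydrogen. C2 and C3 are the two ends of a chain of six atoms, which can reach round to each other.

What has to change, from the drawing: C3-C2 forms as the new bond and O9-C4 breaks. C8-O9 rises to a double bond, C4-C7 rises to a double bond, C3-C8 drops to a single bond and C7-C2 drops to a single bond. The product `[CH2:4]=[CH:7][C@@H:2](CO)[CH2:3][CH:8]=[O:9]` has an aldehyde group at C8, and C2 now bears the hydroxymethyl group and a vinyl group. Both paths make and break exactly these bonds, and in each the reacting atoms form a ring of six atoms at the transition state. The fork is only in the shape of that ring: chair on one path, boat on the other.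

From the structures alone, one would expect the chair to keep the six atoms staggered, with the two pi systems overlapping in a well-aligned way. The forecaster pictured the boat with its two fragments eclipsed across the ring. Hydrogens on C4 and C7 would come close to those on C8, and some overlap would be lost. The forecaster reasoned that the hydroxymethyl group would stay out of the ring in both shapes and that nothing rigid would push the system toward the boat. The forecaster expected that the chair path would have the lower barrier, and it guessed a definite figure for the gap.

The level is ωB97M-V/def2-TZVP//B3LYP-D3(BJ)/def2-SVP in the gas phase and the energies are given in electronic energy, unless something else is named; a barrier is counted from the reactant at its lowest located minimum.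

Barriers now. The blind forecast that the chair path would have the lower barrier holds: the barrier in electronic energy above the reactant at its lowest located minimum at ωB97M-V/def2-TZVP//B3LYP-D3(BJ)/def2-SVP in the gas phase on the chair path, 34.0 kcal/mol, is lower than that on the boat path, 37.1 kcal/mol. The blind forecast of 6.0 kcal/mol for the gap by which the chair path would lie below the other, both barriers taken in electronic energy above the reactant at its lowest located minimum at ωB97M-V/def2-TZVP//B3LYP-D3(BJ)/def2-SVP in the gas phase, came out 2.9 kcal/mol too large.

At the fork itself, the chair path is favoured over the boat path, of the paths computed. Between the two saddle points, the barrier in electronic energy above the reactant at its lowest located minimum at ωB97M-V/def2-TZVP//B3LYP-D3(BJ)/def2-SVP in the gas phase of the chair path lies 3.1 kcal/mol below that of the boat path. Both paths run to `C=C[C@@H](CO)CC=O`, and the reaction energy in electronic energy between the separate, relaxed molecules of the two sides at ωB97M-V/def2-TZVP//B3LYP-D3(BJ)/def2-SVP in the gas phase on the boat path, -16.6 kcal/mol, and that on the chair path, -16.6 kcal/mol, are about the same.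

Next, what sets the two transition states apart. A note on terms for these lines: by bond order is meant the Wiberg bond order in the IAO basis, at B3LYP-D3(BJ)/def2-SVP. Where along the path do the saddle points stand? The transition state is central in both paths. How far have the changing bonds come at each one? The two paths are about the same in the mean share of their change in bond order that the two forming and breaking bonds have made, the share of its change in bond order that C3-C2 has made and the share of its change in bond order that O9-C4 has made, all at the transition state.

Now the forming and the breaking bond, one transition state at a time. O9-C4 is further along than C3-C2 at the chair transition state, and at the boat transition state, C3-C2 is less advanced than O9-C4. How evenly do the two bonds move on each path? The synchronicity at the chair transition state, 0.70, is larger than that at the boat transition state, 0.63.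

One check remains, the two barriers at the level of the geometries. The barrier in electronic energy above the reactant at its lowest located minimum at B3LYP-D3(BJ)/def2-SVP in the gas phase on the boat path, 30.9 kcal/mol, is higher than that on the chair path, 28.9 kcal/mol.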